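The isopropoxy member: `CC(C)O[C:2](=[O:6])[CH2:1][SiH:8](C)C>>CC(C)O[C:2]([O:6][SiH:8](C)C)=[CH2:1]`. The 3,5-difluorophenyl member: `C[SiH:8](C)[CH2:1][C:2](c1cc(F)cc(F)c1)=[O:6]>>C[SiH:8](C)[O:6][C:2](c1cc(F)cc(F)c1)=[CH2:1]`. One class holds both reactions shown: taken from left to right as drawn, either one is a 1,3-shift of a silyl group from carbon to oxygen.

A single group separates the two reactions: C2 carries an isopropoxy group in the isopropoxy member and a 3,5-difluorophenyl group in the 3,5-difluorophenyl member. The isopropoxy group is joined to C2 through its oxygen atom, the 3,5-difluorophenyl group through a ring carbon. On the left-hand side, the isopropoxy member is an ester and the 3,5-difluorophenyl member a ketone; in each, O6 is doubly bonded to C2, and the methylene carbon C1 links C2 to the dimethylsilyl silicon Si8. On the right-hand side, each member has a methylene end at C1, and the dimethylsilyl group stands on O6. The bonds change in the same way in both members. The new bond is Si8-O6, and Si8-C1 is gone. C1-C2 rises to a double bond, and C2-O6 drops to a single bond. On both sides the varied group stands directly on C2, an atom whose bonds change. The two fluorine atoms of the 3,5-difluorophenyl group lie further off, on the ring.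

The same structures, optimised at B3LYP-D3(BJ)/def2-SVP, are used for both kinds of energy, and the harmonic frequencies come from that level; either member's reaction energy is a difference between the reactant and the product, each at its lowest located minimum: right-hand side less left-hand side; lower means further towards the negative; at 1.0 kcal/mol or less apart, two reaction energies are too close to call; what is compared throughout is the reaction energy at B3LYP-D3(BJ)/def2-SVP in the gas phase; each free energy is that of ideal gases at 1 atm and 298.15 K. In electronic energy the isopropoxy member shows a reaction energy of 6.0 kcal/mol, the 3,5-difluorophenyl member one of -7.3 kcal/mol; the 3,5-difluorophenyl member's reaction energy is the lower of the two, by 13.3 kcal/mol. In free energy, 5.5 kcal/mol is computed as the reaction energy of the isopropoxy member, -7.5 kcal/mol as that of the 3,5-difluorophenyl member, so that the 3,5-difluorophenyl member lies 13.0 kcal/mol lower. The difference, the 3,5-difluorophenyl member's reaction energy less the isopropoxy member's, is what a formal exchange would cost or give: the 3,5-difluorophenyl member's reaction forwards together with the isopropoxy member's backwards. From electronic energy to free energy, -0.5 kcal/mol is the shift of the isopropoxy member's reaction energy and -0.2 kcal/mol that of the 3,5-difluorophenyl member's; the difference was -13.3 kcal/mol and becomes -13.0 kcal/mol: a change of 0.3 kcal/mol. From 185 reactions of this class 196 pairs were formed and counted: this change of the kind of energy shifts a reaction energy by 0.5 kcal/mol and the difference within a pair by 0.6 kcal/mol, median sizes; in eight pairs out of ten the difference changes by at most 1.2 kcal/mol; ranking is possible in electronic energy for 145 pairs: in free energy the ranking comes out the same in 136, opposite in none, too close to call in 9; this pair is part of that count. Given a further pair from this class, estimate the difference in free energy by the one in electronic energy; eight times out of ten the two lie within 1.2 kcal/mol; in 136 of the 145 ranked pairs the lower member stays the same; here the difference is no steadier than a single reaction energy, whose median shift is 0.5 kcal/mol against 0.6 kcal/mol; the 1.2 kcal/mol reflects how the differences scatter, not how accurate the harmonic treatment is. This pair: a change of 0.3 kcal/mol in the difference, within the 1.2 kcal/mol that covers eight pairs in ten; the 3,5-difluorophenyl member stays the lower member, in electronic energy and in free energy.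

How often such an estimate holds was counted on some computed cases of the class; for further cases it may hold less often.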